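`C/[N:3]=[N:4]/[C:1](C)(C)[C:6](=O)O`

Start with the bonds: among C1, C6 and N4 in `C/[N:3]=[N:4]/[C:1](C)(C)[C:6](=O)O>>C/[N:3]=[N+:4](\[C:6](=O)O)[C-:1](C)C`, which pairs have to be made and which broken? The bonds that change in this step: a carbon-nitrogen bond forms and a carbon-carbon bond breaks; the members of its class, steps that start from one molecule, drawn from two public data sets and recomputed here, share this pattern. Of a structure only the changing bonds, and which of them have an atom in common, decide on membership; 10 non-hydrogen atoms is the largest member's size.

Which pair is which? C6-N4 is the new bond, and C1-C6 is lost. Which atom do the two bonds share? It is C6, the carbon of a carboxylic acid group, which leaves C1 for N4 and takes that group with it to the neighbouring nitrogen. What is the molecule you start from? It is `C/[N:3]=[N:4]/[C:1](C)(C)[C:6](=O)O`, an azo compound: N3 and N4 are joined by a double bond, N3 carries a methyl group, and N4 carries C1. C1 is a quaternary carbon: besides N4 and C6 it bears two methyl groups. What is new in the product, `C/[N:3]=[N+:4](\[C:6](=O)O)[C-:1](C)C`? N4 now bears the acid group and a formal positive charge, and C1, left with its two methyl groups and N4, bears a formal negative charge. And the saddle point between the two? There three of the four labelled atoms form a ring, and the other labelled atom lies outside it.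

Counted from the minimum at the reactant end of the path: electronic energies, gas phase, geometries from B3LYP-D3(BJ)/def2-SVP throughout. This step's barrier is 53.6 kcal/mol at M06-2X/def2-TZVP and 56.0 kcal/mol at ωB97M-V/def2-TZVP: it moves by +2.4 kcal/mol. Over 297 steps of the class, computed alike, that change has a median of -0.6 kcal/mol; its middle eight tenths run from -1.4 kcal/mol to +2.3 kcal/mol: this step lies over the upper end of that span. A median move of -0.6 kcal/mol is less than the scatter around it: the allowance counts for more than the median; for a next step computed alike expect the barrier at ωB97M-V/def2-TZVP within 2.9 kcal/mol of its barrier at M06-2X/def2-TZVP plus the class's median: in the class itself that held for eight of ten or more of the steps. This step's own barriers, 53.6 kcal/mol at M06-2X/def2-TZVP and 56.0 kcal/mol at ωB97M-V/def2-TZVP, differ by 2.4 kcal/mol; the sum with the median, 53.0 kcal/mol, is 3.0 kcal/mol off, outside the allowance; here the barrier at M06-2X/def2-TZVP taken as it is lies nearer than the sum. The 297 steps counted include this step.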